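Start with what sits on the reacting atoms. Take the ring in `C[c:8]1[n:6][n:2][cH:4][n:3][n:10]1` first: six atoms, four of them nitrogen. C8 carries a methyl group, C4 carries only a hydrogen, and each of these carbons sits between two nitrogens. Now look at the alkene `[CH2:1]=[C:5](C)COC`: C5 carries a methyl group and a methoxymethyl group, while C1 is a bare methylene end.

What has to change to reach `COC[C@:5]1(C)[CH2:1][C@H:4]2[N:2]=[N:6][C@:8]1(C)[N:10]=[N:3]2`? Which end of the alkene goes to which carbon of the ring? You can read that off the product: C1 meets C4, and C5 meets C8. Two new bonds form, C8-C5 and C4-C1. C5-C1 drops to a single bond. Inside the ring, C8-N6, C8-N10, N3-C4 and N2-C4 each drop to a single bond, and N6-N2 and N10-N3 each rise to a double bond. Count the nitrogens and you find all four still there in the product. C1 ends up as a methylene bridge between C5 and C4.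

What would you expect from the structures alone? The forecaster reasoned that the alkyl groups on C5 would push electron density toward C1. It reasoned that C4 should be the more electrophilic ring carbon because it carried only hydrogen. The forecaster concluded that C4-C1 should change first and that C8-C5 should close only as the system slid on toward the product. The forecaster expected a single concerted path through one saddle. It reasoned that the methoxymethyl group would be too weak a donor to stabilize a true intermediate. The forecaster argued that the methyl group on C8 and the two groups on C5 would push the barrier up. The forecaster inferred that real bond formation at both ends would place the transition state midway along the path.

Now follow the path itself. What follows is electronic energy at B3LYP-D3(BJ)/def2-SVP in the gas phase wherever nothing else is named, with each barrier counted from the complex of the two partners. The bond orders are of Wiberg's kind, in the IAO basis and the charges are IAO charges.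

What is there to look at on the way up? Watch the two pairs of carbons that end up bonded, and the bond orders that go with them. Take a point on the climb: 25% into the stretch of the path in which the bonds change, the electronic energy at B3LYP-D3(BJ)/def2-SVP in the gas phase stands at 12.5 kcal/mol above the complex of the two partners; C8-C5 is 2.58 Å long (bond order 0.10), C4-C1 is 2.34 Å long (0.15). Next, go on to the top of the climb and read the same two bonds there. 51% into that stretch the energy stands at 17.5 kcal/mol; C8-C5 is 2.33 Å long (bond order 0.29), C4-C1 is 2.02 Å long (0.44).

Where does the transition state lie? The transition state comes at 51% of the stretch of the path in which the bonds change. As for its position, the blind forecast that the transition state would be central does not hold: judged by how far the bond changes have come, the transition state is early.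

How much does the climb cost you? The calculation finds a 17.5 kcal/mol barrier in electronic energy above the complex of the two partners at B3LYP-D3(BJ)/def2-SVP in the gas phase. Right beside it stands a 20.5 kcal/mol barrier in electronic energy above the complex of the two partners at ωB97M-V/def2-TZVP//B3LYP-D3(BJ)/def2-SVP in the gas phase. The blind forecast of 20.0 kcal/mol for the barrier in electronic energy above the complex of the two partners at B3LYP-D3(BJ)/def2-SVP in the gas phase was 2.5 kcal/mol too high.

Do the two new bonds change together or one after the other? Follow each one on its own. C4-C1 reaches half of its change at 53% of the stretch of the path in which the bonds change, and C8-C5 reaches half of its change at 65% of that stretch. The blind forecast that C4-C1 would change before C8-C5 along the path has the numbers leaning in its favor: they put C4-C1 ahead, though not by enough on every measure for a firm call.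

That leaves the shape of the path: the forecast that the path would run in one stage holds: along the path the bonds change in one stage.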